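In `c1ccc(/[CH:1]=[CH:8]/[CH:9]=[CH:4]/COC[CH:3]=[CH2:2])nc1>>c1ccc([C@@H:1]2[CH2:2][C@H:3]3COC[C@@H:4]3[CH:9]=[CH:8]2)nc1` two bonds have to be made, C4-C3 and C1-C2, and no bond breaks outright. What gives way instead are three of the double bonds as drawn: C8-C1 drops to a single bond, C4-C9 drops to a single bond, and C3-C2 drops to a single bond, while C9-C8 rises to a double bond.

The reactant is one open chain. A pyridine ring, joined through the carbon next to its nitrogen, carries C1. From C1 the chain runs through C8 and C9 to C4, and these four carbons make up the diene. C4 carries a methylene group, which leads through an oxygen atom and a second methylene group to C3. C3 and C2 make up the alkene at the far end of the chain, with C2 as its terminal methylene carbon. Diene and alkene belong to one molecule, so the two reacting parts are tied by a tether of three atoms.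

The new bonds leave the product with two rings. The six-membered ring runs C1, C2, C3, C4, C9, C8, with its one double bond at C9-C8. The five-membered ring holds C3, C4, the two methylene carbons of the tether and the oxygen, and the two rings share C4-C3. C1 keeps the pyridine ring, and C2 is now a methylene group within the six-membered ring. C1, C3 and C4 are stereocentres in the product as drawn.

How high is the barrier to this double ring closure?

Energies are electronic, at B3LYP-D3(BJ)/def2-SVP; the barrier is counted from the minimum at the reactant end of the path; each number in a solvent rests on single points at the gas-phase geometries and is set against the gas phase; 0.5 kcal/mol or less counts as about the same. The calculation gives this step a barrier of 17.2 kcal/mol in the gas phase. For acetonitrile, the conductor-like model leaves the barrier unchanged to the tenth of a kcal/mol; SMD raises it by 0.2 kcal/mol: both count as about the same as in the gas phase. For toluene, the conductor-like model leaves the barrier unchanged to the tenth of a kcal/mol; SMD raises it by 0.5 kcal/mol: both count as about the same as in the gas phase. Between the two solvents in the conductor-like model the barrier differs by 0.0 kcal/mol, which counts as about the same. Charges are IAO charges. The labelled atoms are the six carbons C1, C2, C3, C4, C8 and C9 as drawn: C4-C3 and C1-C2 form, C9-C8 rises to a double bond, and C4-C9, C8-C1 and C3-C2 each drop to a single bond. The labelled atoms bear about as much charge, whatever its sign, at the transition state as at the reactant end of the path. In every 100 steps computed alike whose labelled atoms bear about as much charge, signs aside, at the transition state, acetonitrile in the conductor-like model lowers the barrier in 46, raises it in 18 and leaves it about the same in 36: this step belongs to the 36 with about the same barrier; in SMD acetonitrile leaves this step's barrier about the same.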